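In `C/[N:6]=[CH:7]/[O:1][C:9](C)=O>>C[N:6]([CH:7]=[O:1])[C:9](C)=O`, N6 carries a methyl group and C7 carries one hydrogen, while C9 is the carbonyl carbon of an acetyl group. The step drawn here, read from left to right, is a Mumm rearrangement. The reactant `C/[N:6]=[CH:7]/[O:1][C:9](C)=O` is an open chain in which N6 is an imine nitrogen, double-bonded to C7, and O1 links C7 to the acetyl group. The product `C[C:9](=O)[N:6](C)[CH:7]=[O:1]`, an isomer of the reactant, is an open-chain imide: N6 is bonded to three carbon atoms, namely its methyl carbon, the formyl carbon C7 and the acetyl carbon C9. C9 passes from O1 to N6: N6-C9 forms and O1-C9 breaks. C7-O1 rises to a double bond, which makes O1 the formyl oxygen, and C7-N6 drops to a single bond. All energies are electronic energies in the gas phase; by reaction energy is meant the difference between the reactant and the product, each at its lowest located minimum; both levels are run on one set of geometries, from B3LYP-D3(BJ)/def2-SVP. The reaction energy of this step is -22.1 kcal/mol at B3LYP-D3(BJ)/def2-SVP, -19.2 kcal/mol at ωB97M-V/def2-TZVP, a shift of +2.9 kcal/mol. Among the 147 steps counted for this class, the median shift is +2.3 kcal/mol and eight of ten fall between +1.5 kcal/mol and +3.1 kcal/mol; this step, one of those counted, lies inside that span. For a further step of this class, the class's rule gives that step's reaction energy at ωB97M-V/def2-TZVP as the one at B3LYP-D3(BJ)/def2-SVP plus 2.3 kcal/mol, give or take 0.8 kcal/mol (how far that span reaches from its median); the margin tells how well the one level can stand in for the other in this class, not how accurate either is. This step by the rule: -22.1 kcal/mol plus 2.3 kcal/mol comes to -19.8 kcal/mol, where ωB97M-V/def2-TZVP gives -19.2 kcal/mol, a gap of 0.6 kcal/mol, inside the margin.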